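Let us start from what is drawn. The ylide `C/[N+:1]([CH2-:8])=[CH:9]/C#N` has N1 carrying a methyl group, flanked by the bare methylene C8 and by C9, which bears the cyano group. Propene, `C[CH:2]=[CH2:4]`, has its methyl group on C2, and C4 is the terminal methylene. C9-C4 forms and C8-C2 forms in the same step, so a five-membered ring closes and we arrive at `C[C@@H]1C[C@H](C#N)N(C)C1`. The transition state we discuss is the exo one.

Before any number, what would one expect? The forecaster reasoned that the cyano group stabilises the ylide. It thought that propene offers no strong electronic complement, so the barrier should lie above that of an activated alkene. The forecaster judged the dipole still reactive enough that the climb would stay limited. For the reaction energy, the forecaster argued that trading pi bonding for two carbon-carbon sigma bonds should release a great deal of energy.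

Now we need a convention: what follows is electronic energy at ωB97M-V/def2-TZVP on geometries from B3LYP-D3(BJ)/def2-SVP in the gas phase wherever nothing else is named, with each barrier counted from the separated molecules. With that fixed, the saddle point shows a 3.5 kcal/mol barrier in electronic energy above the separated molecules at ωB97M-V/def2-TZVP//B3LYP-D3(BJ)/def2-SVP in the gas phase. On the height of the climb, the blind forecast of 12.0 kcal/mol for the barrier in electronic energy above the separated molecules at ωB97M-V/def2-TZVP//B3LYP-D3(BJ)/def2-SVP in the gas phase lies 8.5 kcal/mol over the calculated value. Across the whole step we find a reaction energy in electronic energy between the separate, relaxed molecules of the two sides at ωB97M-V/def2-TZVP//B3LYP-D3(BJ)/def2-SVP in the gas phase that comes to -63.2 kcal/mol. The blind forecast of -48.0 kcal/mol for the reaction energy in electronic energy between the separate, relaxed molecules of the two sides at ωB97M-V/def2-TZVP//B3LYP-D3(BJ)/def2-SVP in the gas phase lies 15.2 kcal/mol over the calculated value.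

That was one way of quoting the barrier; let us walk through the kinds of energy. With zero-point energy the same saddle point has a 5.5 kcal/mol barrier in electronic energy with zero-point energy above the separated molecules at ωB97M-V/def2-TZVP//B3LYP-D3(BJ)/def2-SVP in the gas phase. The enthalpy version is a 4.5 kcal/mol barrier in enthalpy above the separated molecules at ωB97M-V/def2-TZVP//B3LYP-D3(BJ)/def2-SVP in the gas phase. Next on the board comes an 18.7 kcal/mol barrier in free energy (harmonic, 1 atm) above the separated molecules at ωB97M-V/def2-TZVP//B3LYP-D3(BJ)/def2-SVP in the gas phase. Treating the low modes differently, we write an 18.5 kcal/mol barrier in free energy (low modes after Grimme, 1 atm) above the separated molecules at ωB97M-V/def2-TZVP//B3LYP-D3(BJ)/def2-SVP in the gas phase. The standard state of a free energy for dissolved species is a fixed concentration of one mole per litre for each species, where the gas convention fixes a pressure. Changing to it leaves us with a 16.6 kcal/mol barrier in free energy (low modes after Grimme, 1 M) above the separated molecules at ωB97M-V/def2-TZVP//B3LYP-D3(BJ)/def2-SVP in the gas phase.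

Finally, from where do we count? The two partners form a complex on the way in, and from there the calculation has a 7.9 kcal/mol barrier in electronic energy above the complex of the two partners at ωB97M-V/def2-TZVP//B3LYP-D3(BJ)/def2-SVP in the gas phase.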